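`c1ccc(C[C@H:2]2[CH:1]=[CH:9][CH2:6]2)cc1>>c1ccc(C/[CH:2]=[CH:1]/[CH:9]=[CH2:6])cc1`

`CC(C)O[C@H:2]1[CH:1]=[CH:9][CH2:6]1>>CC(C)O/[CH:2]=[CH:1]/[CH:9]=[CH2:6]`

Taken from left to right as drawn, the one reaction is an electrocyclic ring opening of a cyclobutene and so is the other.

The benzyl member and the isopropoxy member share one reacting core of four carbon atoms, labelled alike in both. On the left-hand side of each stands a four-membered carbon ring with one double bond and one substituent. The ring runs C2, C1, C9, C6 and back to C2, with the double bond at C1-C9 and the substituent on C2. On the right-hand side of each stands an open chain of these four carbons, in the order C2, C1, C9, C6, with two double bonds. The C2-C6 bond breaks, and C2 and C6 become the two ends of the chain. C2-C1 rises to a double bond. C9-C6 rises to a double bond. C1-C9 drops to a single bond. The one group that is changed is the substituent: a benzyl group, joined to C2 through its methylene carbon, in the benzyl member, and an isopropoxy group, joined to C2 through its oxygen atom, in the isopropoxy member. On the left-hand side this group sits on C2, an end of the bond that breaks. On the right-hand side it sits on C2 again, an end of the new double bond C2-C1.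

A difference of 1.0 kcal/mol or less is too close to call; above that, the lower reaction energy is the more negative or less positive one; structures are not part of the comparison: reactants and products are the gas-phase ones in both media; what is compared throughout is the electronic reaction energy at B3LYP-D3(BJ)/def2-SVP; both reaction energies are defined alike: the difference between the reactant and the product, each at its lowest located minimum, with the left-hand side subtracted.

In the gas phase the reaction energy of the benzyl member is -12.9 kcal/mol and that of the isopropoxy member -17.8 kcal/mol; the difference comes to 4.9 kcal/mol, and the lower value belongs to the isopropoxy member.

The benzyl member's reaction energy in a conductor-like polarizable continuum model of toluene amounts to -13.4 kcal/mol, the isopropoxy member's to -18.2 kcal/mol; the isopropoxy member's reaction energy is the lower of the two, by 4.8 kcal/mol.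

The difference, the isopropoxy member's reaction energy less the benzyl member's, is what a formal exchange would cost or give: the isopropoxy member's reaction forwards together with the benzyl member's backwards.

The step from the gas phase to the conductor-like model of toluene changes the reaction energy of the benzyl member by -0.5 kcal/mol and that of the isopropoxy member by -0.4 kcal/mol: the difference goes from -4.9 kcal/mol to -4.8 kcal/mol, a change of 0.1 kcal/mol.

The count for this class covers 177 pairs built from 120 reactions: the median shift of a reaction energy is 0.4 kcal/mol in size, the median change of a difference 0.2 kcal/mol; eight in ten differences change by 0.4 kcal/mol or less; a lower member is named in the gas phase in 114 pairs; in the conductor-like model of toluene that member stays lower in 108, gives way in none, and the call is too close in 6; this pair was itself counted.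

If the pair is a new one of this class, the difference in the gas phase serves as the estimate in the conductor-like model of toluene, to within 0.4 kcal/mol eight times out of ten; the ranking is kept in 108 of 114 ranked pairs; the 0.2 kcal/mol of a difference compares with 0.4 kcal/mol for a reaction energy on its own: at least double; the 0.4 kcal/mol reflects how the differences scatter, not how accurate the continuum model is.

For this pair the rule is off by 0.1 kcal/mol, a miss within the 0.4 kcal/mol that covers eight pairs in ten; the isopropoxy member stays the lower member, in the gas phase and in the conductor-like model of toluene.

How often such an estimate holds was counted on some computed cases of the class; for further cases it may hold less often.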